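Which bonds have to be made and broken in `C/[N:5]=[N+:4](\C)[N-:8]C(=O)CC#N.CS[C:9]#[CH:3]>>CS[C:9]1=[CH:3][N:8](C(=O)CC#N)[N:4](C)[N:5]1C`? The step drawn here, read from left to right, is a 1,3-dipolar cycloaddition of an azimine to an alkyne.

Which atoms carry what in the two molecules? One molecule is the azimine, a chain of three nitrogen atoms, N5, N4 and N8. N5 carries a methyl group and is drawn with a double bond to N4. N4 carries another methyl group and the formal positive charge. N8 carries the formal negative charge and a cyanoacetyl group, attached through its carbonyl carbon. The other molecule is a terminal alkyne: C3 carries the hydrogen, and C9 carries a methylthio group, attached through sulfur.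

Which bonds change? Two bonds form, N5-C9 and N8-C3, and no bond breaks as drawn. N5-N4 drops to a single bond, and C9-C3 drops to a double bond.

What does the product contain? It has a five-membered ring of C9, C3, N8, N4 and N5, and no atom in it bears a formal charge.

The zero of every barrier is the separated molecules; one level serves throughout, B3LYP-D3(BJ)/def2-SVP, and the energies are electronic; every structure stays as optimised in the gas phase; a solvent model changes the energy alone. The barrier of this step is 3.9 kcal/mol in the gas phase, 7.9 kcal/mol in a conductor-like polarizable continuum model of acetonitrile, and the shift is +4.0 kcal/mol. In the class as counted, 406 steps, eight of ten shifts lie from +1.4 kcal/mol to +5.9 kcal/mol, around a median of +3.6 kcal/mol; this step, itself counted, lies within that span. Where a further step of this class comes in, add 3.6 kcal/mol to the value in the gas phase, and the result estimates that step's barrier in the conductor-like model of acetonitrile; the margin that goes with the estimate is 2.3 kcal/mol, the farthest that the span runs from its median; such a margin leaves the continuum model's own error aside; more than half of the median shift is margin here (2.3 kcal/mol of 3.6 kcal/mol): the direction carries to a further step, the size much less so. Worked through for this step, 3.9 kcal/mol plus 3.6 kcal/mol equals 7.5 kcal/mol; the calculation in the conductor-like model of acetonitrile gives 7.9 kcal/mol, a distance of 0.4 kcal/mol, inside the margin; without the 3.6 kcal/mol of the rule the gap is 4.0 kcal/mol.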